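Bonds to make in `C[C:1]1=[N+:7]([O-:2])CCC1.C/[CH:6]=[CH:5]\OC(F)(F)F>>C[C@@:1]12CCC[N:7]1[O:2][C@@H:6](C)[C@H:5]2OC(F)(F)F`: C1-C5 and O2-C6. Bonds to break outright: none as drawn, though C1-N7 drops to a single bond and C5-C6 drops to a single bond.

Reading the left side, for my own sake. The nitrone is a five-membered ring with three methylene groups in it. C1 carries a methyl group and is double-bonded to N7; N7 holds the formal positive charge, and O2, bonded to N7, holds the formal negative one. So C1, N7 and O2 are the three-atom unit that reacts. The alkene partner is small: C5 bears the trifluoromethoxy group, C6 bears a methyl group, and C5 and C6 each keep one hydrogen. Reading the right side, C1 is now bonded to C5, O2 is bonded to C6, and N7 stays bonded to both C1 and O2, so a new ring closes through C1, C5, C6, O2 and N7. C1 and C6 keep their methyl groups, and C5 keeps the trifluoromethoxy group. The old ring and the new one share C1-N7. The path worked through here has an exo transition state.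

The step drawn here, read from left to right, is a 1,3-dipolar cycloaddition of a nitrone to an alkene.

Now the path. Conventions go down once: unless something else is named, barriers are counted from the complex of the two partners and given in electronic energy, in the gas phase, at B3LYP-D3(BJ)/def2-SVP. For anything on bond changes, the bond orders are of Wiberg's kind, in the IAO basis.

The atoms to watch are the pairs C1 with C5 and O2 with C6. Once 4% of the stretch of the path in which the bonds change lies behind, the electronic energy at B3LYP-D3(BJ)/def2-SVP in the gas phase has come to 9.5 kcal/mol above the complex of the two partners; C1-C5 measures 2.73 Å (bond order 0.04), O2-C6 measures 2.53 Å (0.06).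

Where does the transition state lie? The transition state lies at 54% of the stretch of the path in which the bonds change. How high does it stand? The calculation has a barrier of 21.7 kcal/mol in electronic energy above the complex of the two partners at B3LYP-D3(BJ)/def2-SVP in the gas phase. Right beside it goes a barrier of 23.4 kcal/mol in electronic energy above the complex of the two partners at ωB97M-V/def2-TZVP//B3LYP-D3(BJ)/def2-SVP in the gas phase.

How far have the forming bonds come there? At the transition state the two forming bonds stand, on average, at 42% of their change in bond order; under 40% counts as early and over 60% as late, so it is central; the per cent of the stretch measures something else, the place on the way. Back to C1-C5 and O2-C6: once 54% of the stretch of the path in which the bonds change lies behind, the electronic energy at B3LYP-D3(BJ)/def2-SVP in the gas phase has come to 21.7 kcal/mol above the complex of the two partners; C1-C5 measures 2.18 Å (bond order 0.39), O2-C6 measures 2.02 Å (0.40). The point at 54% of that stretch is not the path's end: its energy stands 35.9 kcal/mol above the minimum at the product end of the path. The step as a whole has a reaction energy that comes to -14.2 kcal/mol in electronic energy between the minima at the two ends of the path at B3LYP-D3(BJ)/def2-SVP in the gas phase.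

Do C1-C5 and O2-C6 change one after the other or at one pace? Along the path C1-C5 and O2-C6 change together. Which of the two has come further at the transition state? At the transition state, O2-C6 and C1-C5 are about equally far along. And where does each reach the midpoint of its change? C1-C5 is half changed at 59% of the stretch of the path in which the bonds change, and O2-C6 is half changed at 59% of that stretch.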